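The bonds to make and to break come straight off the drawing: `O=C1CC/[N+:5](=[CH:9]\c2ccc(F)cc2)[N-:7]1.[CH2:3]=[O:8]>>O=C1CC[N:5]2[C@H:9](c3ccc(F)cc3)[CH2:3][O:8][N:7]12`. Two new bonds have to form, C9-C3 and N7-O8. In the same step, C9-N5 drops to a single bond and C3-O8 drops to a single bond. C9 is the carbon that carries the fluorinated aryl ring. N5 and N7 are the two neighbouring nitrogens of the starting ring, N5 with the formal plus charge and N7 with the formal minus charge. C3 and O8 are the two ends of the carbonyl group of the small partner. On the drawing, the carbon of that partner ends up on C9 and its oxygen ends up on N7. The product has a second five-membered ring, fused to the first along a nitrogen-nitrogen bond.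

As drawn, from left to right, this step is a 1,3-dipolar cycloaddition of an azomethine imine to a carbonyl group. This way round is one of two ways in which these two partners could add; calculation alone does not settle which way such partners take in an experiment.

For someone planning this reaction, the questions are plain. How high is the barrier? Counted from where? How far does the figure move when the method changes? And where does the step end up?

For a figure we turn to the calculation, and what follows is electronic energy at ωB97M-V/def2-TZVP on geometries from B3LYP-D3(BJ)/def2-SVP in the gas phase, with each barrier counted from the separated molecules, wherever nothing else is named. The saddle point of this step carries a barrier of 16.2 kcal/mol in electronic energy above the separated molecules at ωB97M-V/def2-TZVP//B3LYP-D3(BJ)/def2-SVP in the gas phase.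

That count starts with the two molecules apart. Mix two reagents, though, and they can also meet and sit as a complex, and that minimum is a starting point of its own. The same saddle point then carries a barrier of 24.7 kcal/mol in electronic energy above the complex of the two partners at ωB97M-V/def2-TZVP//B3LYP-D3(BJ)/def2-SVP in the gas phase.

The two zeros can also be compared with the method that made the geometries. Counted from the complex of the two partners the barrier in electronic energy at B3LYP-D3(BJ)/def2-SVP in the gas phase is 10.0 kcal/mol higher than counted from the separated molecules. The depth of the complex is no sharp number here: in a double-zeta basis close partners borrow each other's basis functions, and that lowers both the complex and the transition state by a few kcal/mol against the separated molecules.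

Next comes the method. Keep the saddle point and both minima as they are, and swap only the way the energy is worked out. Side by side, the barrier in electronic energy above the separated molecules in the gas phase, always with the saddle point and the minima on both sides as optimised at B3LYP-D3(BJ)/def2-SVP, comes to 15.4 kcal/mol at B3LYP-D3(BJ)/def2-SVP, 17.6 kcal/mol at M06-2X/6-311+G(d,p), 15.3 kcal/mol at PBE0-D3(BJ)/def2-TZVP and 16.2 kcal/mol at ωB97M-V/def2-TZVP. Checked against the geometry's own level, going from B3LYP-D3(BJ)/def2-SVP to M06-2X/6-311+G(d,p)//B3LYP-D3(BJ)/def2-SVP, in electronic energy in the gas phase, raises the barrier, counted from the separated molecules, by 2.2 kcal/mol. In the second check, going from B3LYP-D3(BJ)/def2-SVP to PBE0-D3(BJ)/def2-TZVP//B3LYP-D3(BJ)/def2-SVP, in electronic energy in the gas phase, moves the barrier, counted from the separated molecules, by 0.1 kcal/mol: the two values count as about the same.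

That leaves the end of the path, the fused product. The step has a 12.2 kcal/mol reaction energy in electronic energy between the minima at the two ends of the path at ωB97M-V/def2-TZVP//B3LYP-D3(BJ)/def2-SVP in the gas phase. The geometry method gives a 21.4 kcal/mol reaction energy in electronic energy between the minima at the two ends of the path at B3LYP-D3(BJ)/def2-SVP in the gas phase.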